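`C[C:5]#[N+:1][C-:8](C)C.CCC[C:2]#[N:4]`

Two bonds have to be made: C5-C2 and C8-N4. No bond is drawn as broken. The step as drawn is `C[C:5]#[N+:1][C-:8](C)C.CCC[C:2]#[N:4]>>CCC[C:2]1=[N:4][C:8](C)(C)[N:1]=[C:5]1C`. As drawn, from left to right, this step is a 1,3-dipolar cycloaddition of a nitrile ylide to a cyano group.

Read the left side atom by atom. In `C[C:5]#[N+:1][C-:8](C)C` the carbon C5 carries a methyl group and is joined by a triple bond to N1, which bears the formal positive charge. N1 is bonded in turn to C8, which bears the formal negative charge and two methyl groups. In `CCC[C:2]#[N:4]` the carbon C2 carries a propyl group and is joined by a triple bond to N4. So C5 and C8 are the two ends of a three-atom unit with N1 in the middle, and C2 and N4 are the atoms that take them up.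

The product `CCC[C:2]1=[N:4][C:8](C)(C)[N:1]=[C:5]1C` holds a five-membered ring. In it C8 keeps both methyl groups and stands between N1 and N4, while C5 and C2 are neighbours, one with the methyl group and the other with the propyl group. C2-N4 and C5-N1 are each drawn triple on the left and double on the right.

The drawing leaves three things open: where the transition state lies, how high it stands, and what the new bonds look like toward the close of the stretch in which they change. Energies and bond orders enter from here on. Unless the sentence names something else, read every energy as electronic energy at B3LYP-D3(BJ)/def2-SVP in the gas phase and every barrier as measured from the complex of the two partners. The bond orders are of Wiberg's kind, in the IAO basis.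

How far does C5 stand from C2 here, and C8 from N4, with some of the path behind? Once 26% of the stretch of the path in which the bonds change lies behind, the electronic energy at B3LYP-D3(BJ)/def2-SVP in the gas phase has come to 10.2 kcal/mol above the complex of the two partners; C5-C2 measures 2.40 Å (bond order 0.17), C8-N4 measures 2.54 Å (0.09).

Where does the transition state lie? The transition state comes at 38% of the stretch of the path in which the bonds change.

Is that early or late? Early or late is judged here by the bond orders: on average the two forming bonds have come 21% of their way at the transition state (early under 40%, late over 60%), which makes it early; the place on the way, in per cent of the stretch, is a second measure.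

How high is the saddle point? The calculation puts it at a 10.9 kcal/mol barrier above the complex of the two partners, in electronic energy at B3LYP-D3(BJ)/def2-SVP in the gas phase. Beside it stands a 12.1 kcal/mol barrier above the complex of the two partners, in electronic energy at ωB97M-V/def2-TZVP//B3LYP-D3(BJ)/def2-SVP in the gas phase.

The path has a single stage. Now return to C5-C2 and C8-N4: what lengths and bond orders do they show on the far side of the saddle point, toward the close of the stretch? Once 97% of the stretch of the path in which the bonds change lies behind, the electronic energy at B3LYP-D3(BJ)/def2-SVP in the gas phase has come to 35.5 kcal/mol below the complex of the two partners; C5-C2 measures 1.57 Å (bond order 0.97), C8-N4 measures 1.64 Å (0.89). From the point at 97% of that stretch the energy has 16.2 kcal/mol yet to fall to the minimum at the product end of the path. For the whole step the calculation gives a reaction energy that comes to -51.7 kcal/mol between the minima at the two ends of the path, in electronic energy at B3LYP-D3(BJ)/def2-SVP in the gas phase.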